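`N#C[C:3]#[N+:4][O-:2].O=C[C:5](Cl)=[CH2:9]`

Bonds to make: C3-C5 and O2-C9, read off this reaction: `N#C[C:3]#[N+:4][O-:2].O=C[C:5](Cl)=[CH2:9]>>N#C[C:3]1=[N:4][O:2][CH2:9][C@@:5]1(Cl)C=O`. The step drawn here, read from left to right, is a 1,3-dipolar cycloaddition of a nitrile oxide to an alkene. Notes on the left side, starting with the nitrile oxide: C3 carries a cyano group and is triple-bonded to N4, which has a formal plus charge, and N4 is bonded to O2, which has a formal minus charge. The other partner is a three-carbon aldehyde: C5 is double-bonded to the terminal methylene carbon C9 and carries a chlorine atom and the formyl group. Pairing of the ends: the oxygen end O2 bonds to the methylene carbon C9, and C3 bonds to the chlorine-bearing C5. On the right side stands one neutral molecule with a ring of five atoms, in the order O2, N4, C3, C5, C9. No pair of bonded atoms comes apart as drawn, and what is gone is multiple bonding: C3-N4, triple on the left, is drawn double on the right, and C5-C9 drops to a single bond. C5 ends up with four different neighbours, namely C3, C9, the chlorine atom and the formyl carbon, and the product is drawn with one configuration at that centre. The comparison is of electronic energies in the gas phase; both levels are run on one set of geometries, from B3LYP-D3(BJ)/def2-SVP; reaction energies are differences between the separate, relaxed molecules of the two sides. From B3LYP-D3(BJ)/def2-SVP to ωB97M-V/def2-TZVP this step's reaction energy goes from -36.6 kcal/mol to -45.8 kcal/mol: the reaction energy shifts by -9.2 kcal/mol. Within the class, over 1,539 counted steps, the same change of level shifts the reaction energy by -7.2 kcal/mol in the median, by -9.6 kcal/mol to -5.8 kcal/mol in eight of ten; this step is among those counted and lies inside that span. For a further step of this class, its reaction energy at B3LYP-D3(BJ)/def2-SVP less 7.2 kcal/mol stands for the one at ωB97M-V/def2-TZVP, allowing 2.4 kcal/mol, that span's farthest reach from its median; the margin tells how well the one level can stand in for the other in this class, not how accurate either is. On this step: -36.6 kcal/mol less 7.2 kcal/mol gives -43.8 kcal/mol; the calculation at ωB97M-V/def2-TZVP has -45.8 kcal/mol; the difference, 2.0 kcal/mol, is inside the margin.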